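The question: how high is the barrier of the step `CCOc1cc[c:10]([O:4][CH2:3]/[CH:2]=[CH:9]/C)[cH:1][cH:6]1>>CCOC1=[CH:6][C@H:1]([C@H:9](C)[CH:2]=[CH2:3])[C:10](=[O:4])C=C1`, and in which sequence do its bonds change?

In the reactant, O4 links the ring carbon C10 to the methylene carbon C3. C3 is joined to C2, C2 carries a double bond to C9, and C9 bears a methyl group. C1 is a ring carbon with one hydrogen, next to C10, and C6 stands next to C1. The ethoxy group sits on the ring carbon beside C6, opposite C10. In the product, C1 is joined to C9, C9 keeps its methyl group and stays joined to C2, and C10 carries O4 as a carbonyl oxygen. So C1-C9 forms and O4-C3 breaks, C10-O4 rises to a double bond, C3-C2 rises to a double bond, C2-C9 drops to a single bond, and C1-C10 and C1-C6 each drop to a single bond. The step drawn here, read from left to right, is a Claisen-type [3,3]-sigmatropic rearrangement of an allyl vinyl or allyl aryl ether, sulfide or amine.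

Throughout, the bond orders are of Wiberg's kind, in the IAO basis and the charges are IAO charges.

The forecaster reasoned that the ring would give up its aromatic character at the transition state and that this would keep the barrier up. The boat arrangement of the six atoms of the reacting ring was expected to add to that cost. The ethoxy group was expected to soften the cost slightly, on the mistaken premise that it makes C1 a more willing nucleophilic partner; the group donates to the carbons ortho and para to it, and C1 is meta. The forecaster judged the breaking of O4-C3 to be the easier motion because the allyl unit would be a good leaving fragment. It expected C1-C9 to lag because C1 would have to rehybridize. The forecaster concluded that both changes would run through a single saddle with no intermediate. The geometry there should lie roughly midway between reactant and product, leaning neither way.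

Here the level is B3LYP-D3(BJ)/def2-SVP in the gas phase, energies are told in electronic energy and a barrier is measured from the minimum at the reactant end of the path, save where something else is named. The path computed for this step runs through the boat saddle point, though the chair is lower in energy. Along the path, the bonds to watch are C1-C9 and O4-C3. In the calculation, 25% of the way along the stretch of the path in which the bonds change, the electronic energy at B3LYP-D3(BJ)/def2-SVP in the gas phase lies 27.6 kcal/mol above the minimum at the reactant end of the path; C1-C9 measures 2.64 Å (bond order 0.08), O4-C3 measures 1.90 Å (0.56).

Where does the transition state lie? The transition state is reached at 57% of the stretch of the path in which the bonds change. The blind forecast that the transition state would be central holds: at the transition state the two forming and breaking bonds stand, on average, at 58% of their change in bond order; under 40% counts as early and over 60% as late, so it is central; the per cent of the stretch measures something else, the place on the way.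

Do O4-C3 and C1-C9 change together or one after the other? The blind forecast that O4-C3 would change before C1-C9 along the path holds: along the path O4-C3 changes before C1-C9. O4-C3 has made half of its change by 31% of the stretch of the path in which the bonds change, while C1-C9 has made half of its change by 69% of that stretch.

How many stages does the path have? The blind forecast that the path would run in one stage holds: the path runs in one stage.

How high is the barrier? The calculation gives a 41.8 kcal/mol barrier in electronic energy above the minimum at the reactant end of the path at ωB97M-V/def2-TZVP//B3LYP-D3(BJ)/def2-SVP in the gas phase. Beside it stands a 34.1 kcal/mol barrier in electronic energy above the minimum at the reactant end of the path at B3LYP-D3(BJ)/def2-SVP in the gas phase. The blind forecast of 36.0 kcal/mol for the barrier in electronic energy above the minimum at the reactant end of the path at B3LYP-D3(BJ)/def2-SVP in the gas phase was 1.9 kcal/mol too high, which counts as a hit.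

Beyond the saddle point the bonds to read are again C1-C9 and O4-C3. On the computed path, 74% of the way along the stretch of the path in which the bonds change, the electronic energy at B3LYP-D3(BJ)/def2-SVP in the gas phase lies 32.3 kcal/mol above the minimum at the reactant end of the path; C1-C9 measures 2.09 Å (bond order 0.54), O4-C3 measures 2.50 Å (0.08). From the point at 74% of that stretch the energy has 21.0 kcal/mol yet to fall to the minimum at the product end of the path. The step has a reaction energy of 11.3 kcal/mol in electronic energy between the minima at the two ends of the path at B3LYP-D3(BJ)/def2-SVP in the gas phase.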